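The bonds to make and break in `C[S@+:3]([CH-:7]C1CC1)[C:8](C)(C)[CH3:1]>>C[S:3][CH2:7]C1CC1.C[C:8](C)=[CH2:1]` are these: H1-C7 forms, while H1-C1 and C8-S3 break. As drawn, from left to right, this step is an alpha',beta elimination of a free sulfonium ylide over five centres, the ylide carbon taking the beta hydrogen, giving an alkene and a sulfide. On the left stands one molecule, `C[S@+:3]([CH-:7]C1CC1)[C:8](C)(C)[CH3:1]`. Its sulfur, S3, carries the formal plus charge and three carbons: a methyl group, C7 and C8. S3 is drawn as a stereocentre. The formal minus charge sits on the neighbouring carbon, C7, which bears one hydrogen and a cyclopropyl ring. Bonded to S3 through C8 is a tert-butyl group: C8 holds two methyl groups and C1, itself a methyl carbon with H1 among its three hydrogens. On the right stand two neutral molecules. The first, `C[S:3][CH2:7]C1CC1`, is cyclopropylmethyl methyl sulfide, in which S3 is a sulfide sulfur with two carbon neighbours, a methyl group and C7. C7 is a methylene carbon here, between S3 and the cyclopropyl ring, with the former H1 as one of its two hydrogens. The second, `[CH2:1]=[C:8](C)C`, is isobutene, in which C8 carries two methyl groups and a methylene end, C1. C1-C8 rises to a double bond. Reaction energies are differences between the separate, relaxed molecules of the two sides; one set of geometries, optimised at B3LYP-D3(BJ)/def2-SVP, serves both levels; electronic energies in the gas phase are used throughout. From B3LYP/def2-SVP to B3LYP-D3(BJ)/def2-SVP this step's reaction energy goes from -40.7 kcal/mol to -31.1 kcal/mol: a shift of +9.6 kcal/mol. For this class (62 counted steps), the median shift is +7.5 kcal/mol and eight of ten fall between +5.4 kcal/mol and +10.6 kcal/mol; among those counted, this step lies inside that span. As to a further step of the class, the class's rule gives that step's reaction energy at B3LYP-D3(BJ)/def2-SVP as the one at B3LYP/def2-SVP plus 7.5 kcal/mol, with a margin of 3.1 kcal/mol, as far as that span reaches from the median; the margin tells how well the one level can stand in for the other in this class, not how accurate either is. This step by the rule: -40.7 kcal/mol plus 7.5 kcal/mol comes to -33.2 kcal/mol, against -31.1 kcal/mol at B3LYP-D3(BJ)/def2-SVP, a gap of 2.1 kcal/mol, inside the margin; taken over unchanged, the value at B3LYP/def2-SVP would lie 9.6 kcal/mol from the one at B3LYP-D3(BJ)/def2-SVP.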